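The groups on the reacting atoms can be read off the drawing: `C[N+:9](=[CH2:3])[N-:6]C(=O)c1ccccc1.OC[C:7]#[CH:8]>>C[N:9]1[CH2:3][CH:8]=[C:7](CO)[N:6]1C(=O)c1ccccc1`. C3 is a methylene end, doubly bonded to N9. N9 carries a methyl group and a formal positive charge. N6, bonded to N9, carries a formal negative charge and a benzoyl group. In the other molecule, C8 is the terminal carbon of a triple bond, and C7 carries the hydroxymethyl group.

As drawn, from left to right, this step is a 1,3-dipolar cycloaddition of an azomethine imine to an alkyne.

Partner A is `[CH2:3]=[N+:9](C)[N-:6]C(=O)c1ccccc1`, which bears C3, N6 and N9, and partner B is `[CH:8]#[C:7]CO`, which bears C7 and C8.

Which bonds have to change? Two bonds form, C3-C8 and N6-C7. C3-N9 drops to a single bond, and C8-C7 drops to a double bond. The product is a five-membered ring. In what comes, by bond order is meant the Wiberg bond order in the IAO basis, by charge the IAO charge, at B3LYP-D3(BJ)/def2-SVP.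

Which new bond should be further along at the saddle point? The forecaster reasoned that the benzoyl group would tame N6 by drawing its charge into the carbonyl. It reasoned that the filled orbital of the alkyne should feed the empty orbital of the dipole, an orbital expected to be largest on C3. The forecaster expected C3-C8 to be further developed than N6-C7. It expected N6-C7 to be noticeably longer than C3-C8 at that point. It reasoned that the barrier should combine an electronic part with the entropic cost of bringing two molecules together.

How long are the new bonds at the saddle point? The optimised structure has C3-C8 at 2.02 Å and N6-C7 at 2.58 Å at the transition state, with a single imaginary frequency of 432i cm-1. The blind forecast of 2.15 Å for C3-C8 at the transition state was 0.13 Å too long, which counts as a hit. The forecast of 2.45 Å for N6-C7 was 0.13 Å too short, which counts as a hit.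

How far has each new bond come? C3-C8 has made 41% of its change in bond order, and N6-C7 has made 16% of its change in bond order. The calculation finds C3-C8 with a bond order of 0.43 and N6-C7 with a bond order of 0.17. The old multiple bonds stand at C3-N9 with a bond order of 1.35 and C8-C7 with a bond order of 2.47. As for the sequence, along the path C3-C8 changes before N6-C7. The blind forecast that C3-C8 would be further along than N6-C7 at the transition state holds: at the transition state, N6-C7 is less advanced than C3-C8.

Where on the path does this point lie? The transition state is early, and along the path the bonds change in one stage.

Energies come next, and unless something else is named, barriers are counted from the separated molecules and given in free energy (low modes after Grimme, 1 M), in the gas phase, at ωB97M-V/def2-TZVP//B3LYP-D3(BJ)/def2-SVP.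

What does it cost to bend each partner into shape? The electronic distortion energy of partner B at B3LYP-D3(BJ)/def2-SVP in the gas phase, 10.0 kcal/mol, is smaller than that of partner A, 15.9 kcal/mol. The two bent partners meet with an electronic interaction energy of -28.4 kcal/mol between the two distorted partners at the transition state at B3LYP-D3(BJ)/def2-SVP in the gas phase.

How high is the climb? It comes out as a barrier of 18.0 kcal/mol at ωB97M-V/def2-TZVP//B3LYP-D3(BJ)/def2-SVP in the gas phase, in free energy (low modes after Grimme, 1 M), above the separated molecules. The blind forecast of 27.0 kcal/mol for the barrier in free energy (low modes after Grimme, 1 M) above the separated molecules at ωB97M-V/def2-TZVP//B3LYP-D3(BJ)/def2-SVP in the gas phase was 9.0 kcal/mol too high.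

Where does the step end? The product side comes with a reaction energy of -48.2 kcal/mol at ωB97M-V/def2-TZVP//B3LYP-D3(BJ)/def2-SVP in the gas phase, in free energy (low modes after Grimme, 1 M), between the separate, relaxed molecules of the two sides.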